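Drawn groups at the reacting atoms: in `N[CH:9]([C:8](=O)O)[CH2:1]O>>N/[CH:9]=[CH:1]/O.O=[CH:8]O` the amino group sits on C9, the carboxyl carbon C8 is bonded to C9, and a hydroxyl group sits on the neighbouring carbon C1. The class of this step gathers steps that start from one molecule, drawn from two public data sets and recomputed alike, in each of which, as here, a carbon-hydrogen bond forms, a carbon-carbon bond breaks, a carbon-hydrogen bond breaks and a carbon-carbon single bond becomes a double bond. The sorting looks at the changing bonds and at which of them share an atom, at nothing beyond in the molecule; the members hold up to 10 non-hydrogen atoms.

The reactant is a single neutral molecule, the amino acid serine, with a chain of three carbons: C8 at the acid end, C9 in the middle, C1 at the far end. C9 bears one hydrogen beside its amino group. C1 bears two hydrogens beside its hydroxyl group, and H1 is the one that takes part. C8 carries a carbonyl oxygen and a hydroxyl oxygen. In this one step C1-H1 breaks and C8-H1 forms, so the hydrogen from C1 ends up on the carboxyl carbon. C9-C8 breaks as well, which cuts the chain in two, and C9-C1 rises to a double bond. At the saddle point the reacting atoms C1, C9, C8 and H1 form a ring of four atoms. Two molecules come out. One has the new carbon-carbon double bond, with the amino group on C9 and the hydroxyl group on C1, on opposite sides as drawn. The other is formic acid, where C8 now bears the former H1.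

The geometries come from B3LYP-D3(BJ)/def2-SVP; the barriers, electronic energies in the gas phase, count from the minimum at the reactant end of the path. Between B3LYP-D3(BJ)/def2-SVP and ωB97M-V/def2-TZVP this step's barrier moves by +2.7 kcal/mol: from 78.4 kcal/mol to 81.1 kcal/mol. Its class, 309 steps computed alike, has a median of +2.7 kcal/mol for that change, with eight of ten from +0.1 kcal/mol to +5.4 kcal/mol: this step lies inside that span. The barrier at ωB97M-V/def2-TZVP of a next step computed alike is estimated by its barrier at B3LYP-D3(BJ)/def2-SVP with the class's median added, give or take 2.7 kcal/mol: in the class itself that held for eight of ten or more of the steps. This step's own barriers, 78.4 kcal/mol at B3LYP-D3(BJ)/def2-SVP and 81.1 kcal/mol at ωB97M-V/def2-TZVP, differ by 2.7 kcal/mol; adding the median gives 81.1 kcal/mol and leaves 0.0 kcal/mol: within the allowance. This step is one of the 309 steps counted.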